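`[Pd+:2]<-1<-2(<-[P:5](CCC[P:3]2(C)C)(C)C)(<-[CH2:6]=[CH2:4]1)[c:1]1c(-c2ccc3c(OCCO3)c2)c(c([nH]1)C(OCC)=O)Br>>[Pd+:2]<-1<-2<-3([CH2:6][CH2:4][c:1]42[nH]c(c(Br)[c]41-c1cc2c(cc1)OCCO2)C(OCC)=O)<-[P:5](C)(C)CCC[P:3]3(C)C`

As drawn, C1-C4 forms, Pd2-C4 breaks, Pd2-C1 loosens, Pd2-C6 goes from a dative to a single bond and C6-C4 drops from a double to a single bond. In kind, the step is an insertion of an alkene into a bond between cationic palladium and an aryl carbon. At the start Pd2 holds bis(dimethylphosphino)propane. Its phosphorus atoms, P3 and P5, each bear two methyl groups, and a chain of three carbons joins them, closing a six-membered ring with Pd2. C4 and C6 are the two carbons of the ethene unit on Pd2. C1 belongs to a pyrrole ring whose nitrogen carries hydrogen; the neighbouring ring carbon bears a benzene ring fused to a six-membered ring with two oxygens, the next carbon bears bromine, and the carbon beside nitrogen bears an ethyl ester. The origin of both energies and geometries is OrbMol v2 (a neural network potential). The system bears one positive charge, and no counterion was included. On Pd2, C1 lies opposite P3 at the start and C6 opposite P5 at the end, and no rearranged form was examined. At the start the alkene already lies in the plane of the other ligands, and the cost of turning it from an upright form is not counted.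

The forecaster was given the structures, the type of step, the method and a remark on the start, but no number. The forecaster took the metal for a cationic square-planar centre held by a six-membered chelate of two small, strongly donating phosphines, whose methyl groups added little crowding. P3, across the metal from C1, was judged to weaken the aryl bond already, and the alkene, beside C1 in the coordination plane, seemed well aligned for migration. C1, part of an electron-rich pyrrole, struck the forecaster as a good migrating group, whose pi cloud could begin bonding to C4 while still holding the metal, with the remote ester and bromine taking only a little from that richness. The aryl ring beside C1 was thought to add some strain as the pyrrole rotated upright, and on those grounds the forecaster settled on a moderate barrier. The saddle point was pictured as a three-centre arrangement with C1-C4 still well short of a full bond and Pd2-C1 stretched only slightly, the ipso carbon staying on the metal. The product, the forecaster reasoned, traded a metal-alkene hold and a carbon pi bond for a carbon-carbon sigma bond, with the ipso carbon partly filling the open site. The forecaster expected clear exothermicity from that trade, tempered by the weak final contact and the relaxation of the chelate.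

At the top C1-C4 stands at 2.03 Å; it is 2.61 Å at the outset and 1.51 Å at the finish. Pd2-C1 runs from 2.04 Å at the outset to 2.11 Å at the top. Pd2-C4 is 2.37 Å at the outset, 2.40 Å at the top and 2.71 Å at the finish. C6-C4 is 1.36 Å at the outset, 1.41 Å at the top and 1.53 Å at the finish. Pd2-C6 is 2.14 Å at the top and 2.07 Å at the finish. On the chelate, at the outset Pd2-P3 is 2.37 Å, at the top 2.29 Å, at the finish 2.22 Å, and Pd2-P5 is 2.29 Å at the outset, 2.31 Å at the top and 2.38 Å at the finish. OrbMol v2 was fitted to ωB97M-V/def2-TZVPD, and a small network taught at that level on similar steps corrected its electronic energies. At the end the ring that moved is held side-on by Pd2, through C1 and a neighbouring carbon, drawn as two arrows. Counting starts at the starting form, with gas-phase electronic energy, save where noted. The step passes over a 7.0 kcal/mol barrier in electronic energy. The path was followed from one starting conformer. The same step carries 6.2 kcal/mol as the free energy of activation at 298 K and one atmosphere (Grimme's treatment of low modes). Thermal terms come from the uncorrected potential. Counted from the start, the final form is 19.2 kcal/mol lower in electronic energy. In free energy at 298 K, the end minus the start is -18.4 kcal/mol. Only this one step of the cycle was calculated.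

On the barrier in electronic energy the forecaster offered 15.0 kcal/mol, which is 8.0 kcal/mol too high. For end minus start in electronic energy the guess stood at -13.0 kcal/mol, 6.2 kcal/mol too high. The guess of 2.03 Å for C1-C4 at the transition state met the computed value. The guess for Pd2-C1 at the saddle point, 2.13 Å, was 0.02 Å too long.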